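Which bonds have to be made and which broken, named by their atom labels, in `Cl[C:9]#[N+:2][O-:4].O=C(C1CC1)[CH:6]=[CH2:5]>>O=C(C1CC1)[C@H:6]1[O:4][N:2]=[C:9](Cl)[CH2:5]1`? The step drawn here, read from left to right, is a 1,3-dipolar cycloaddition of a nitrile oxide to an alkene.

Two bonds form: C9-C5 and O4-C6. No bond is drawn as broken outright, and every atom of the two reactants ends up in the one product. C9-N2 is drawn triple on the left of the arrow and double on the right. C5-C6 drops to a single bond. O4-N2 is drawn single on both sides.

What are the two molecules? The nitrile oxide is `[O-:4][N+:2]#[C:9]Cl`, in which C9 is joined to N2 and N2 to O4. N2 bears a formal positive charge and O4 a formal negative one. The alkene is `C=CC(=O)C1CC1`, which is also a ketone: its carbon-carbon double bond stands directly on the carbonyl carbon.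

What stands at the reacting atoms? C9 carries a chlorine atom. N2 has C9 and O4 as its only neighbours, and O4 has N2 alone. C5 is a methylene end, with two hydrogens and C6 as its neighbours. C6 carries one hydrogen and the carbonyl carbon, and that carbonyl carbon bears a cyclopropyl group. The alkene is therefore substituted at C6 alone.

What does the product look like? It is `O=C(C1CC1)[C@@H:6]1[CH2:5][C:9](Cl)=[N:2][O:4]1`, a ring of five atoms running C6, O4, N2, C9, C5 and back to C6. The formal charges of the nitrile oxide are gone. C9 keeps its chlorine atom and is double-bonded to N2 within the ring. C5 is now a ring methylene between C9 and C6. C6 stands next to O4, keeps its hydrogen and its carbonyl group, and is drawn with a defined configuration. The carbonyl group and the cyclopropyl group stand outside the new ring, and both are drawn unchanged.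

What shape does the crossing take? In the calculation the reacting atoms at the saddle point form a ring of five atoms, and the ketone's carbonyl group lies s-cis to the reacting C5-C6 double bond. From that saddle point a path was followed down to both ends.

How far have the two forming bonds come there?

Counted from the complex of the two partners, the energies are electronic, at B3LYP-D3(BJ)/def2-SVP in the gas phase; how far a bond has come is measured by the share made of its change in Wiberg bond order from end to end of the path. This step's barrier is 7.3 kcal/mol and its reaction energy -46.4 kcal/mol. The saddle point in numbers: C9-C5 2.26 Å (bond order 0.25) and O4-C6 2.50 Å (bond order 0.14). There the two forming bonds have come 20% of their way on the mean; in its class, 1,461 steps computed alike, the median is 26% and eight of ten lie between 21% and 31%: this step lies at the lower edge of that span, within a point of its end. Cut in two at their median reaction energy, -34.6 kcal/mol, these steps part so: the more downhill half has its saddle points at a median of 24%, the other half at 29%: in this class the bonds have come less far at the saddle points of the more downhill steps; this step is of the more downhill half. The 87 classes computed alike, cut in three by their median reaction energies: in the most downhill third (-107.9 kcal/mol to -31.5 kcal/mol) the classes' saddle points lie at a median of 27%, in the middle third at 39%, in the third at the uphill end (-9.5 kcal/mol to +39.7 kcal/mol) at 51%; this step's class, at -34.6 kcal/mol, is of the first third; for related steps textbooks know this direction, the more downhill the earlier the saddle point, as the Hammond postulate. A next step of this step's class has 5 points to allow for around the class's median: eight of ten or more of its steps keep within that; less far the more downhill that next step is. For steps of this kind the more reliable ωB97M-V/def2-TZVP puts the reaction energy about 10 kcal/mol lower than B3LYP-D3(BJ)/def2-SVP does, which would make it about -56 kcal/mol for this step. At ωB97M-V/def2-TZVP the median reaction energy for this step's class would be about -45 kcal/mol in place of -34.6 kcal/mol.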